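Begin with what the drawing vouches for, and take nothing else on trust. On one side stands `C[C:10](CO)=[CH2:2]`: C10 carries a methyl group and a hydroxymethyl group, and C2 at the other end of the double bond is a methylene end. On the other side stands `CC(C)[C:4](=[O:8])[O:7][OH:3]`: C4 carries an isopropyl group and the carbonyl oxygen O8, O7 joins C4 to O3, and O3 holds H3. The step as drawn is `C[C:10](CO)=[CH2:2].CC(C)[C:4](=[O:8])[O:7][OH:3]>>C[C@:10]1(CO)[CH2:2][O:3]1.CC(C)[C:4]([OH:8])=[O:7]`.

The step drawn here, read from left to right, is an epoxidation of an alkene by a peracid (the Prilezhaev reaction).

The drawn structures demand a good deal of one oxygen. C2-O3 and C10-O3 form, H3-O8 forms, and O3-H3 and O3-O7 break. As drawn, C2-C10 and C4-O8 drop to single bonds and O7-C4 rises to a double bond.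

The forecaster reasoned that the two groups on C10 would make the double bond electron rich and that attack by O3 would be eased. It settled on a barrier from that thought. The forecaster argued that C10 should carry the developing positive character, so C2-O3 should change first and C10-O3 should close later. The forecaster expected an early transition state, since it thought the overall reaction strongly exothermic. It reasoned that O3-O7 cleavage and ring closure would finish first and that the shift of H3 to O8 would come as a distinct second phase, so the path would run in two stages.

Now the calculation. What follows is electronic energy at B3LYP-D3(BJ)/def2-SVP in the gas phase, with each barrier counted from the complex of the two partners, wherever nothing else is named. The charges are IAO charges and the bond orders are of Wiberg's kind, in the IAO basis.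

How far does O3 stand from C2 and C10, and how firmly does it still hold O7 and H3? The point at 23% of the stretch of the path in which the bonds change has an electronic energy at B3LYP-D3(BJ)/def2-SVP in the gas phase of 16.0 kcal/mol above the complex of the two partners, with 2.19 Å for C2-O3 (bond order 0.19), 2.36 Å for C10-O3 (0.12), 1.66 Å for H3-O8 (0.13), 1.00 Å for O3-H3 (0.72), 1.70 Å for O3-O7 (0.69).

Where, then, is the saddle point? The transition state lies at 39% of the stretch of the path in which the bonds change.

How high is that saddle point? The calculation gives a 27.6 kcal/mol barrier in electronic energy above the complex of the two partners at ωB97M-V/def2-TZVP//B3LYP-D3(BJ)/def2-SVP in the gas phase. Beside it stands an 18.0 kcal/mol barrier in electronic energy above the complex of the two partners at B3LYP-D3(BJ)/def2-SVP in the gas phase. The blind forecast of 15.0 kcal/mol for the barrier in electronic energy above the complex of the two partners at B3LYP-D3(BJ)/def2-SVP in the gas phase proved 3.0 kcal/mol too low.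

And how far have the bonds moved at the saddle point? The blind forecast that the transition state would be early holds: at the transition state the several forming and breaking bonds stand, on average, at 27% of their change in bond order; under 40% counts as early and over 60% as late, so it is early; the per cent of the stretch measures something else, the place on the way.

Do O3-O7 and O3-H3 go at once, or one after the other? Along the path O3-O7 changes before O3-H3. O3-O7 is half changed at 40% of the stretch of the path in which the bonds change, and O3-H3 is half changed at 82% of that stretch.

Does H3 part from O3 on its own, or does O8 take it in the same movement? Along the path H3-O8 and O3-H3 change together.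

Concerning the sequence at the two carbons, the blind forecast that C2-O3 would change before C10-O3 along the path has the numbers leaning its way: they put C2-O3 ahead, though not by enough on every measure for a firm call. The forecast that the path would run in two stages does not hold: the path runs in one stage.

What remains of O3-O7, and where is H3 at the last point to inspect? The point at 98% of the stretch of the path in which the bonds change has an electronic energy at B3LYP-D3(BJ)/def2-SVP in the gas phase of 23.7 kcal/mol below the complex of the two partners, with 1.48 Å for C2-O3 (bond order 0.91), 1.77 Å for C10-O3 (0.72), 1.01 Å for H3-O8 (0.68), 1.57 Å for O3-H3 (0.17), 2.32 Å for O3-O7 (0.02).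

From the point at 98% of that stretch the energy has 35.4 kcal/mol yet to fall to the minimum at the product end of the path. The whole path gives a -59.1 kcal/mol reaction energy in electronic energy between the minima at the two ends of the path at B3LYP-D3(BJ)/def2-SVP in the gas phase.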